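On seeing `O[C@@H:4]1[C@@H:5]2[O:1]C[C@@H:9]21`, the forecaster thought of a fragmentation. A three-membered ring of C4, C5 and C9 shares the edge between C5 and C9 with a four-membered ring that holds O1 and a methylene carbon. C4 carries a hydroxyl group. In the product `O/[CH:4]=[CH:9]\C[O+:1]=[CH-:5]` the chain is open.

Which bonds must change? C4-C5 breaks, and C9-C5 breaks in the same step. C5 stays attached to O1 alone. C4-C9 rises to a double bond, with the hydroxyl group still on C4, and O1-C5 also rises to a double bond as drawn.

How high should the climb be? The forecaster reasoned that opening both small rings would pay back part of the cost of expelling a divalent carbon. It reasoned further that a lone pair on O1 should support C5 as that carbon gives up its two carbon neighbours. From these two helps the forecaster expected a barrier below what such a fragmentation would otherwise cost.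

How should the two breaking bonds look at the saddle point? The forecaster expected positive character to develop at C4 as its bond to C5 stretches, and it thought that the hydroxyl oxygen would relieve that character. It therefore guessed that the bond from C4 would be the more stretched of the two, and that the bond from C9 would be shorter though clearly broken.

Where on the path should the saddle point lie? The forecaster judged the open-chain product to be high in energy. It expected a costly step to have a late transition state, with both bonds stretched.

What does the calculation give for the geometry? According to it, the path runs in one stage. The starting ring has a C4-C5 distance of 1.49 Å at the reactant end of the path and a C9-C5 distance of 1.52 Å. The saddle point shows C4-C5 at 2.22 Å and C9-C5 at 2.13 Å at the transition state.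

How far has the bonding changed there? A convention is needed at this point: by bond order is meant the Wiberg bond order in the IAO basis, by charge the IAO charge, at B3LYP-D3(BJ)/def2-SVP. The calculation finds C4-C5 with a bond order of 0.27 at the transition state and C9-C5 with a bond order of 0.41. Beside them stand C4-C9 with a bond order of 1.46 and O1-C5 with a bond order of 1.08. By the calculation, the two breaking bonds have made 65% of their change in bond order on average.

What happens to the charges at the carbon that leaves and at the carbon with the hydroxyl group? The calculation gives a charge of 0.06 e on C5 at the reactant end of the path and a charge of 0.07 e on C4. At the saddle point it gives a charge of -0.15 e on C5 at the transition state and a charge of 0.15 e on C4.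

How high is the climb? For the energies, barriers are counted from the minimum at the reactant end of the path; unless something else is named they are given in electronic energy, in the gas phase, at ωB97M-V/def2-TZVP//B3LYP-D3(BJ)/def2-SVP. The calculation gives a barrier of 57.7 kcal/mol in electronic energy above the minimum at the reactant end of the path at ωB97M-V/def2-TZVP//B3LYP-D3(BJ)/def2-SVP in the gas phase. For the whole step it gives a reaction energy of 34.0 kcal/mol in electronic energy between the minima at the two ends of the path at ωB97M-V/def2-TZVP//B3LYP-D3(BJ)/def2-SVP in the gas phase.

Now the guesses, one at a time. On the height of the climb, the blind forecast of 42.0 kcal/mol for the barrier in electronic energy above the minimum at the reactant end of the path at ωB97M-V/def2-TZVP//B3LYP-D3(BJ)/def2-SVP in the gas phase came out 15.7 kcal/mol too low. On the place of the saddle point, the blind forecast that the transition state would be late holds: the transition state is late. On the bond at the hydroxyl-bearing carbon, the blind forecast of 2.25 Å for C4-C5 at the transition state came out 0.03 Å too long, which counts as a hit. On the other ring bond, the forecast of 1.95 Å for C9-C5 came out 0.18 Å too short.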